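Student: How high is the barrier of this step in two kinds of calculation, and what do I allow for on a next step of its class?

Tutor: Start with the drawing and the groups on its reacting atoms: `CC(=O)[C:3]#[N+:5][O-:4].C/[CH:8]=[CH:1]\C#N>>CC(=O)[C:3]1=[N:5][O:4][C@H:8](C)[C@@H:1]1C#N`. The step drawn here, read from left to right, is a 1,3-dipolar cycloaddition of a nitrile oxide to an alkene.

The first molecule, `CC(=O)[C:3]#[N+:5][O-:4]`, is the nitrile oxide. Its reacting chain runs C3, N5, O4. C3 carries an acetyl group, whose carbonyl carbon is bonded directly to C3. C3-N5 is drawn as a triple bond, N5 has a formal positive charge and O4 a formal negative charge.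

The second molecule, `C/[CH:8]=[CH:1]\C#N`, is the alkene, and its double bond joins C1 and C8. C1 carries a cyano group and one hydrogen, while C8 carries a methyl group and one hydrogen. The cyano and methyl groups are drawn cis across that double bond.

The two alkene carbons bear different groups, so the drawing has to tell us which end meets which. C3-C1 forms, joining the acetyl-bearing carbon to the cyano-bearing carbon. O4-C8 forms, joining the oxygen to the methyl-bearing carbon. In the same step, C3-N5 drops to a double bond and C1-C8 drops to a single bond. At the saddle point the reacting atoms form a ring of five atoms.

What is new in the product, `CC(=O)[C:3]1=[N:5][O:4][C@H:8](C)[C@@H:1]1C#N`, is a ring of five atoms with no formal charges. Inside that ring, C3 keeps its acetyl group and has a double bond to N5. C1 and C8 are now stereocentres, drawn with defined configurations.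

Both barriers are electronic energies in the gas phase, counted from the separated molecules, on geometries from B3LYP-D3(BJ)/def2-SVP. 15.7 kcal/mol at M06-2X/def2-TZVP, 12.7 kcal/mol at ωB97M-V/def2-TZVP: this step's barrier moves by -3.0 kcal/mol between the two. Its class, 1,453 steps computed alike, has a median of -3.1 kcal/mol for that change, with eight of ten from -3.7 kcal/mol to -2.2 kcal/mol: this step lies inside that span. Add the class's median to a barrier at M06-2X/def2-TZVP: in eight of ten or more of these steps the sum lay within 0.9 kcal/mol of the barrier at ωB97M-V/def2-TZVP; on a next step of the class allow for as much. Tried on this step: 12.6 kcal/mol expected, 12.7 kcal/mol found at ωB97M-V/def2-TZVP: off by 0.1 kcal/mol, inside the allowance.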